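The forecaster pictured a single cyclic shift of electrons on seeing `[CH2:6]=[CH:7][CH2:8][O:1]/[C:3](C1C2(CCCC2)OC(=O)C=1c1c(C)cc(cc1C)C)=[CH:5]/C>>Cc1c(C2C(OC3(CCCC3)C=2[C:3](=[O:1])[C@@H:5]([CH2:6][CH:7]=[CH2:8])C)=O)c(cc(C)c1)C`. The step is a Claisen rearrangement of an allyl enol ether. In the reactant, O1 links C3 to C8 of the allyl group, and C3 is double-bonded to C5, which carries a methyl group. C3 is also attached to a lactone ring, and that ring bears a mesityl group and a spiro cyclopentane. The C6-C5 bond forms and the C8-O1 bond breaks. C3-C5 turns into a single bond and O1-C3 becomes double, which gives the ketone of the product. At the other end of the chain, C6-C7 falls to a single bond and C7-C8 turns into a double bond.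

The forecaster reasoned that the electron-poor ring on C3 would pull density from O1. That pull was expected to weaken C8-O1 and to stabilise the developing ketone. The ketone should also gain from conjugation with the ring alkene and the lactone. The methyl group on C5 should help too, since it would make that terminus more nucleophilic. A twist of the ring was expected to cost some of this back, through lost conjugation between the enol ether and the ring. The forecaster concluded that the barrier would lie below that of unsubstituted allyl vinyl ether. The forecaster pictured a dissociative transition state with the allyl fragment partly separated. The breaking C8-O1 bond was thought to stretch beyond its length in the parent because of the ring on C3. The forming C6-C5 bond should stay long.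

Both energies and geometries were produced by a neural network potential named OrbMol v2. Energies are gas-phase electronic energy, measured from the starting minimum, save where noted. How high is the step? The calculation yields a barrier of 32.4 kcal/mol, and the blind guess of 25.0 kcal/mol for the barrier came out 7.4 kcal/mol too low. The energy balance of the step is a -15.5 kcal/mol reaction energy from one end of the path to the other. A single initial conformer lies behind the barrier.

Next comes the electronic picture of the saddle point. GFN2-xTB provided the bond orders, of Wiberg's kind. The saddle point has a bond order of 1.39 for C3-C5 at the transition state and a bond order of 1.51 for C6-C7. Beside these stand a bond order of 1.34 for O1-C3 and a bond order of 1.37 for C7-C8. The bond that breaks and the bond that forms carry a bond order of 0.48 for C8-O1 and a bond order of 0.38 for C6-C5.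

Now the lengths of those two bonds. The optimised reactant has C8-O1 of length 1.42 Å at the reactant end, and the saddle point has C8-O1 measuring 1.85 Å at the saddle. The guess of 2.00 Å for C8-O1 proved 0.15 Å too long. The new carbon-carbon bond of the product shows C6-C5 at 1.54 Å at the product end of the path, and the saddle point shows a C6-C5 distance of 2.14 Å in the transition structure. The guess of 2.30 Å for C6-C5 was 0.16 Å too long. The potential approximates ωB97M-V in def2-TZVPD. A fit to DFT on like steps lowered the energy of the saddle point by three tenths of a kcal/mol.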